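`N#CC/[CH:9]=[CH:2]/[CH2:4][B:7](Cl)Cl`

A: Start with the drawing. B7 carries two chlorines and sits on C4. The double bond runs from C2 to C9, and C9 carries the cyanomethyl group: `N#CC/[CH:9]=[CH:2]/[CH2:4][B:7](Cl)Cl>>N#CC[C@H:9]([CH:2]=[CH2:4])[B:7](Cl)Cl`.

B: And the second reaction?

A: The reactant is `Cl[B:7](Cl)[CH2:4]/[CH:2]=[CH:9]/c1ccccn1`, with a 2-pyridyl ring on C9 in that place. Nothing else differs.

B: Which bonds change?

A: B7-C9 forms and B7-C4 breaks. C4-C2 rises to a double bond and C2-C9 drops to a single bond. The changed group therefore sits directly on C9, the atom that gains the bond to boron.

B: What would one expect from the structures alone?

A: The forecaster reasoned that C4 and C9 would carry partial negative character at the transition state. It expected a group on C9 to stabilize that transition state if it could delocalize the charge through conjugation. The 2-pyridyl ring should do this through overlap with the developing p-character at C9. The forecaster thought the ring would stabilize the reactant as well, but that the transition state should keep that overlap and add further stabilization. The forecaster judged the cyanomethyl group to be weakly inductive and to offer no conjugation. The forecaster expected the 2-pyridyl member to have the lower barrier and guessed a size for the gap. Here the level is ωB97M-V/def2-TZVP//B3LYP-D3(BJ)/def2-SVP in the gas phase, energies are told in electronic energy and a barrier is measured from the reactant at its lowest located minimum, save where something else is named. The blind forecast that the 2-pyridyl member would have the lower barrier holds: the barrier in electronic energy above the reactant at its lowest located minimum at ωB97M-V/def2-TZVP//B3LYP-D3(BJ)/def2-SVP in the gas phase for the 2-pyridyl member, 21.0 kcal/mol, is lower than that for the cyanomethyl member, 22.5 kcal/mol.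

B: And the size of the gap?

A: The blind forecast of 2.0 kcal/mol for the gap by which the 2-pyridyl member would lie below the other, both barriers taken in electronic energy above the reactant at its lowest located minimum at ωB97M-V/def2-TZVP//B3LYP-D3(BJ)/def2-SVP in the gas phase, came out 0.5 kcal/mol too large, which counts as a hit.

B: Stated from one member to the other?

A: From the cyanomethyl member to the 2-pyridyl member, the barrier in electronic energy above the reactant at its lowest located minimum at ωB97M-V/def2-TZVP//B3LYP-D3(BJ)/def2-SVP in the gas phase of the 2-pyridyl member lies 1.5 kcal/mol below that of the cyanomethyl member.

B: Now each transition state. Which bonds do we ask about?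

A: B7-C9 is the bond at the changed carbon, and B7-C4 is the one that breaks. By bond order is meant the Wiberg bond order in the IAO basis, by charge the IAO charge, at B3LYP-D3(BJ)/def2-SVP. The two members are about the same in the share of its change in bond order that B7-C9 has made, the charge on B7 and the charge on C4, all at the transition state.

B: And B7-C4?

A: The share of its change in bond order that B7-C4 has made at the transition state of the 2-pyridyl member, 48%, is larger than that at the transition state of the cyanomethyl member, 40%. Within each member, at the transition state of the cyanomethyl member, B7-C4 is less advanced than B7-C9, and at the transition state of the 2-pyridyl member, B7-C9 is further along than B7-C4.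

B: Where do the transition states sit on the path?

A: The transition state is central in both members.

B: What charge sits on the carbon that carries the changed group?

A: The charge on C9 at the transition state of the cyanomethyl member, -0.17 e, is more positive than that at the transition state of the 2-pyridyl member, -0.21 e.

B: Where does the step end?

A: The reaction energy in electronic energy between the reactant and the product, each at its lowest located minimum at ωB97M-V/def2-TZVP//B3LYP-D3(BJ)/def2-SVP in the gas phase for the 2-pyridyl member, 4.9 kcal/mol, is higher than that for the cyanomethyl member, 2.2 kcal/mol.

B: And the two barriers at the level used for the geometries?

A: The barrier in electronic energy above the reactant at its lowest located minimum at B3LYP-D3(BJ)/def2-SVP in the gas phase for the cyanomethyl member, 24.7 kcal/mol, and that for the 2-pyridyl member, 24.5 kcal/mol, are about the same.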